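`C[Si](C)(C)/[CH:3]=[CH:4]/[CH2:9][B:2](Cl)Cl>>C[Si](C)(C)[C@H:3]([CH:4]=[CH2:9])[B:2](Cl)Cl`

`N#C/[CH:3]=[CH:4]/[CH2:9][B:2](Cl)Cl>>N#C[C@H:3]([CH:4]=[CH2:9])[B:2](Cl)Cl`

Each of the two reactions drawn here, read from left to right, is a 1,3-borotropic shift of an allylboron compound.

One group is all that changes between the two structures, and it stands on C3: the trimethylsilyl member has a silicon atom there carrying three methyl groups, the cyano member a carbon triple-bonded to nitrogen. Everything else in the two starting molecules is the same. Each is a three-carbon chain with a double bond between C3 and C4 and a methylene end, C9, joined to boron. That boron, B2, also carries two chlorine atoms. In both reactions the B2-C3 bond forms and the B2-C9 bond breaks, which moves the boron from one end of the chain to the other. In the same step the C9-C4 bond rises to a double bond and the C4-C3 bond drops to a single bond. The changed group sits directly on an atom that gains a bond, and it stays there. Each product has a terminal alkene made of C4 and C9. Its C3 is a saturated carbon bearing one hydrogen, the boron with its two chlorines, the alkene carbon C4 and the changed group.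

The numbers compared are electronic energies at B3LYP-D3(BJ)/def2-SVP; both members' barriers are counted from the reactant at its lowest located minimum; gaps of 1.0 kcal/mol or less are left uncalled; one set of geometries, from the gas phase, serves both media.

The trimethylsilyl member comes to a barrier of 21.2 kcal/mol in the gas phase, the cyano member to one of 29.0 kcal/mol: the trimethylsilyl member has the lower one, by 7.8 kcal/mol.

The barriers in a conductor-like polarizable continuum model of acetonitrile are 18.4 kcal/mol for the trimethylsilyl member and 26.8 kcal/mol for the cyano member, a gap of 8.4 kcal/mol with the trimethylsilyl member as the lower.

From the gas phase to the conductor-like model of acetonitrile the trimethylsilyl member's barrier moves by -2.8 kcal/mol and the cyano member's by -2.2 kcal/mol; the cyano member's barrier less the trimethylsilyl member's makes a gap of +7.8 kcal/mol before the change and of +8.4 kcal/mol after, a move of 0.6 kcal/mol.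

Taking the counted pairs of the class together, 90 pairs of 91 reactions, the sizes of the moves have these medians: 0.5 kcal/mol for a barrier, 0.2 kcal/mol for a gap; for eight of ten gaps the move is 0.4 kcal/mol or less; among the 56 pairs with a called gap in the gas phase the order is the same in the conductor-like model of acetonitrile for 54, the other way round for none and too close to call for 2; this pair is one of those counted.

If a further pair of this class is in question, carry the gap over from the gas phase to the conductor-like model of acetonitrile unchanged and allow 0.4 kcal/mol, which covers eight cases of ten; the barriers themselves move at least twice as far: 0.5 kcal/mol in the median against 0.2 kcal/mol; the 0.4 kcal/mol comes from the spread of the gaps' moves and holds nothing of the error of the continuum model.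

For this pair the gap's move is 0.6 kcal/mol: beyond the 0.4 kcal/mol of eight in ten; the trimethylsilyl member has the lower barrier in the gas phase and in the conductor-like model of acetonitrile alike: the order holds.

How often such an estimate holds was counted on some computed cases of the class; for further cases it may hold less often.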